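What does this step do to the two molecules, and how high is its barrier?

Let us begin with what sits on the reacting atoms in the drawing: `Brc1ccc(-[c:6]2[n:9][n:10][cH:2][n:11][n:7]2)cc1.C[C:3]#[CH:4]>>C[C:3]1=[CH:4][C@:6]2(c3ccc(Br)cc3)[N:9]=[N:10][C@H:2]1[N:11]=[N:7]2`. The step drawn here, read from left to right, is a Diels-Alder reaction of an azine with an alkyne.

The azine `Brc1ccc(-[c:6]2[n:9][n:10][cH:2][n:11][n:7]2)cc1` is a tetrazine, a six-membered ring of four nitrogens and two carbons. Read around the ring from C6, the atoms run N9, N10, C2, N11, N7, so C6 and C2 stand across the ring from each other, with two nitrogens on each side. C6 carries a phenyl ring with a bromine para to the link, and each of its ring neighbours is a nitrogen, N7 and N9. C2 carries a hydrogen, and its ring neighbours are N10 and N11. The alkyne `[CH:4]#[C:3]C` is propyne: C3 and C4 share the triple bond, C3 carries the methyl group, and C4 carries a hydrogen.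

Two bonds form. C6-C4 joins the aryl-bearing ring carbon to the hydrogen-bearing alkyne carbon, and C2-C3 joins the hydrogen-bearing ring carbon to the methyl-bearing alkyne carbon. C4-C3 drops to a double bond. C6-N7, C6-N9, N11-C2 and N10-C2 each drop to a single bond, while N7-N11 and N9-N10 each rise to a double bond.

The product `C[C:3]1=[CH:4][C@:6]2(c3ccc(Br)cc3)[N:9]=[N:10][C@H:2]1[N:11]=[N:7]2` has a bicyclic cage: C6 and C2 are its bridgeheads, each now a carbon with four single bonds, and three two-atom bridges join them, N9-N10, N7-N11 and C4-C3.

The class here is one where two molecules meet at the saddle point; the barriers stand above the separated molecules, and B3LYP-D3(BJ)/def2-SVP, gas phase, supplied energies, geometries and harmonic frequencies. To the electronic barrier is added the change in zero-point energy, the energy that a molecule's vibrations keep even at absolute zero. The electronic barrier of this step, 14.7 kcal/mol, becomes 15.8 kcal/mol with zero-point energy: the correction amounts to +1.1 kcal/mol. Over 182 counted steps of the class: a median correction of +1.1 kcal/mol, +0.8 kcal/mol to +1.5 kcal/mol for four in five; this step's correction lies inside that range. The rule to carry over: electronic barrier plus 1.1 kcal/mol gives the barrier with zero-point energy, within 0.4 kcal/mol for at least four in five counted steps. Checked on this step itself: 15.8 kcal/mol from the rule, 15.8 kcal/mol from the calculation, a distance of 0.0 kcal/mol, inside the margin.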